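`CC(=O)[C:1]#[N+:8][O-:4].CC(C)(Br)[CH:2]=[O:5]`

The bonds to make are C1-O5 and O4-C2, in this reaction: `CC(=O)[C:1]#[N+:8][O-:4].CC(C)(Br)[CH:2]=[O:5]>>CC(=O)[C:1]1=[N:8][O:4][C@H:2](C(C)(C)Br)[O:5]1`. The step drawn here, read from left to right, is a 1,3-dipolar cycloaddition of a nitrile oxide to a carbonyl group.

The left-hand molecule is a short, charged chain. An acetyl group sits on C1, and C1 is joined by a triple bond to N8. N8 carries a formal positive charge and is bonded to O4, which carries a formal negative charge. C1 and O4 are the two ends of this three-atom unit, and they are the atoms that take on new partners. The other molecule is an aldehyde. Its carbonyl carbon, C2, is double-bonded to O5 and carries one hydrogen and a carbon that bears two methyl groups and a bromine atom. The bromine and the acetyl group are outside the bonds that change, and both stay in place as drawn. The pairing is crosswise: C1 takes the aldehyde oxygen O5, and O4 takes the aldehyde carbon C2. Each new bond joins a carbon to an oxygen. C1-N8 drops to a double bond, and O5-C2 drops to a single bond. Nothing leaves the molecule, and no bond is marked as broken. What is new in the product is a five-membered ring of C1, N8, O4, C2 and O5, with the formal charges gone. C1 now bears the acetyl group, O5 and a double bond to N8. C2 now bears its hydrogen, the bromine-carrying carbon and the two ring oxygens O4 and O5, and the drawing specifies its configuration.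

On geometries from B3LYP-D3(BJ)/def2-SVP throughout: electronic energies in the gas phase, with barriers from the separated molecules. At B3LYP-D3(BJ)/def2-SVP this step's barrier is 7.1 kcal/mol, at B3LYP-D3(BJ)/def2-TZVP 10.5 kcal/mol: a move by +3.4 kcal/mol. Eight of ten of the 47 steps of its class computed alike show a move between +1.5 kcal/mol and +3.6 kcal/mol, with a median of +2.7 kcal/mol: this step lies inside that span. In eight of ten or more of these steps the class's median, added to the barrier at B3LYP-D3(BJ)/def2-SVP, gave the barrier at B3LYP-D3(BJ)/def2-TZVP to within 1.2 kcal/mol: on a next step of the class computed alike allow for that much. For this step the sum is 9.8 kcal/mol and the barrier at B3LYP-D3(BJ)/def2-TZVP 10.5 kcal/mol: 0.7 kcal/mol apart, within the allowance; with nothing added the two barriers lie 3.4 kcal/mol apart; this step is itself among the 47 steps counted.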